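In the reaction `FC(F)(F)/[CH:8]=[CH:4]/[CH:6]=[CH2:9].COC(=O)C[CH:2]=[O:3]>>COC(=O)C[C@@H:2]1[CH2:9][CH:6]=[CH:4][C@@H:8](C(F)(F)F)[O:3]1`, the trifluoromethyl group sits directly on C8, one end of the diene, while the other end, C9, is a methylene end with no substituent. On the aldehyde, C2 bears one hydrogen and a methylene group that links it to the ester group, and O3 carries nothing further. As drawn, C9-C2 forms and C8-O3 forms, which closes a six-membered ring in the product. C2-O3 drops to a single bond, C9-C6 drops to a single bond, C4-C8 drops to a single bond, and C6-C4 rises to a double bond.

As drawn, from left to right, this step is a hetero-Diels-Alder reaction of a diene with a heterodienophile.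

The transition state of this step is exo, and at the saddle point the reacting atoms form a ring of six atoms. That saddle point and the minima on both sides were optimised at B3LYP-D3(BJ)/def2-SVP, and each of the other levels is a single point on those geometries. How high does the saddle point lie above the two molecules? How far does that number differ from level to level on the same structures? And what becomes of the reaction energy?

What follows is electronic energy at B3LYP-D3(BJ)/def2-SVP in the gas phase, with each barrier counted from the separated molecules, wherever nothing else is named.

The shifts come ahead of the barriers themselves. Taking the levels in turn, from B3LYP-D3(BJ)/def2-SVP to B3LYP/6-31G(d)//B3LYP-D3(BJ)/def2-SVP the barrier, counted from the separated molecules, rises by 9.4 kcal/mol; both barriers are in electronic energy in the gas phase. Next in the sequence, from B3LYP-D3(BJ)/def2-SVP to B3LYP-D3(BJ)/6-31G(d)//B3LYP-D3(BJ)/def2-SVP the barrier, counted from the separated molecules, moves by 0.5 kcal/mol: the two values count as about the same; both barriers are in electronic energy in the gas phase. Keeping that basis set and changing the functional, from B3LYP-D3(BJ)/def2-SVP to M06-2X/6-31G(d)//B3LYP-D3(BJ)/def2-SVP the barrier, counted from the separated molecules, rises by 2.5 kcal/mol; both barriers are in electronic energy in the gas phase. Finally, back on the basis set of the geometry, from B3LYP-D3(BJ)/def2-SVP to ωB97X-D/def2-SVP//B3LYP-D3(BJ)/def2-SVP the barrier, counted from the separated molecules, rises by 4.0 kcal/mol; both barriers are in electronic energy in the gas phase.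

What, then, are the barriers, level by level? The calculation starts from a barrier of 17.1 kcal/mol in electronic energy above the separated molecules at B3LYP-D3(BJ)/def2-SVP in the gas phase. Next in the sequence stands a barrier of 26.5 kcal/mol in electronic energy above the separated molecules at B3LYP/6-31G(d)//B3LYP-D3(BJ)/def2-SVP in the gas phase. Then comes a barrier of 16.6 kcal/mol in electronic energy above the separated molecules at B3LYP-D3(BJ)/6-31G(d)//B3LYP-D3(BJ)/def2-SVP in the gas phase. The saddle point is then placed at a barrier of 19.6 kcal/mol in electronic energy above the separated molecules at M06-2X/6-31G(d)//B3LYP-D3(BJ)/def2-SVP in the gas phase. Closing the sequence is a barrier of 21.1 kcal/mol in electronic energy above the separated molecules at ωB97X-D/def2-SVP//B3LYP-D3(BJ)/def2-SVP in the gas phase.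

Now the two sides of the reaction, taken in the same sequence of levels. The computed starting figure is a reaction energy of -29.9 kcal/mol in electronic energy between the separate, relaxed molecules of the two sides at B3LYP-D3(BJ)/def2-SVP in the gas phase. Next stands a reaction energy of -22.2 kcal/mol in electronic energy between the separate, relaxed molecules of the two sides at B3LYP/6-31G(d)//B3LYP-D3(BJ)/def2-SVP in the gas phase. Then comes a reaction energy of -29.5 kcal/mol in electronic energy between the separate, relaxed molecules of the two sides at B3LYP-D3(BJ)/6-31G(d)//B3LYP-D3(BJ)/def2-SVP in the gas phase. After it the calculation gives a reaction energy of -36.9 kcal/mol in electronic energy between the separate, relaxed molecules of the two sides at M06-2X/6-31G(d)//B3LYP-D3(BJ)/def2-SVP in the gas phase. The sequence closes with a reaction energy of -35.6 kcal/mol in electronic energy between the separate, relaxed molecules of the two sides at ωB97X-D/def2-SVP//B3LYP-D3(BJ)/def2-SVP in the gas phase.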